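Given the step `C[Si](C)(C)C[C:2](C)(C)[C:7](=[O:6])[N-:1][Cl:4]>>C[Si](C)(C)C[C:2](C)(C)[N:1]=[C:7]=[O:6].[Cl-:4]`, does C2 reach N1 in the same stage in which the chlorine departs, and what does the passage cost?

As drawn, from left to right, this step is a Hofmann rearrangement of an N-haloamide anion to an isocyanate and a halide ion.

In the reactant, C2 carries two methyl groups and a methylene that bears the trimethylsilyl group, and it is bonded to the carbonyl carbon C7. C7 also holds O6 and N1, and N1, which carries the formal negative charge, holds Cl4. Comparing the two sides, C2-N1 forms, while C2-C7 breaks and N1-Cl4 breaks, so C2 moves from carbon to nitrogen and chlorine leaves as chloride. C7-N1 rises to a double bond. Does all of this happen in one passage, or does an intermediate lie between the two ends?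

The path has a single stage, and its saddle point has a single imaginary frequency of 407i cm-1.

How long are the three bonds there? The starting anion has C2-C7 measuring 1.57 Å at the reactant end of the path and N1-Cl4 measuring 1.83 Å. The optimised saddle point has lengths of 2.28 Å for C2-N1 and 1.79 Å for C2-C7 and 2.35 Å for N1-Cl4 at the transition state. The isocyanate has C2-N1 measuring 1.47 Å at the product end of the path.

By bond order is meant the Wiberg bond order in the IAO basis, by charge the IAO charge, at B3LYP-D3(BJ)/ma-def2-SVP (with p functions on hydrogen). With that measure, how far has each of the three bonds come? Of the two bonds that break, N1-Cl4 stands at 58% of its change in bond order at the transition state, and C2-C7 stands at 38% of its change in bond order. For the bond that forms, C2-N1 stands at 17% of its change in bond order. On average the three forming and breaking bonds stand at 38% of their change in bond order, and the saddle point is early. As for the sequence, along the path N1-Cl4 changes before C2-N1, and along the path C2-C7 changes before C2-N1. C7 keeps both of its other neighbours, and the saddle point has a bond order of 1.77 for C7-N1 at the transition state and a bond order of 1.54 for C7-O6.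

Which atoms take part in the shift of charge as the chlorine departs? The starting anion has Cl4 with a charge of -0.16 e at the reactant end of the path and N1 with a charge of -0.53 e. The saddle point has Cl4 with a charge of -0.66 e at the transition state and N1 with a charge of -0.36 e.

What remains is the cost of the passage. Energies are given in free energy (low modes after Grimme, 1 atm) at PBE0-D3(BJ)/def2-TZVP//B3LYP-D3(BJ)/ma-def2-SVP (with p functions on hydrogen) in a conductor-like polarizable continuum model of water and a barrier is counted from the reactant at its lowest located minimum, unless something else is named; the geometries were optimised in that medium too. The calculation gives a barrier of 15.1 kcal/mol in free energy (low modes after Grimme, 1 atm) above the reactant at its lowest located minimum at PBE0-D3(BJ)/def2-TZVP//B3LYP-D3(BJ)/ma-def2-SVP (with p functions on hydrogen) in a conductor-like polarizable continuum model of water for crossing this saddle point. For the whole step, the computed result is a reaction energy of -49.5 kcal/mol in free energy (low modes after Grimme, 1 atm) between the separate, relaxed molecules of the two sides at PBE0-D3(BJ)/def2-TZVP//B3LYP-D3(BJ)/ma-def2-SVP (with p functions on hydrogen) in a conductor-like polarizable continuum model of water.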